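`C[C:1]1=[C:9](O)C[N:4]=[C:6]1N`

A: Take the region in which the bonds change. At the saddle point the reacting atoms C9 and N4 form a ring of three atoms with the bridging carbon, and the new bond in it is C9-N4. The reactant is `C[C:1]1=[C:9](O)C[N:4]=[C:6]1N`, the product `C[C:1]1=[C:6](N)[N:4]2C[C:9]21O`.

B: Read the reactant for me. Where do C9 and N4 stand?

A: C9 bears the hydroxyl group and is drawn with a double bond to C1, the carbon with the methyl group. N4 is drawn with a double bond to C6, the carbon with the amino group. A methylene group joins C9 and N4, so they sit in one five-membered ring already.

B: Then closing C9-N4 forms a bicycle. What happens to the two double bonds?

A: C9-C1 drops to a single bond. C6-C1 rises to a double bond. C6-N4 drops to a single bond. In the product the methylene carbon is bonded to both ends of the new bond.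

B: Where do the structures come from?

A: The saddle point and the minima on both sides were optimised at B3LYP-D3(BJ)/def2-SVP. The other levels are single points on those structures.

B: So the open questions are these. How high is the barrier? How much does it move when the level changes?

A: The convention comes before any value: energies are given in electronic energy at B3LYP-D3(BJ)/def2-SVP in the gas phase, unless something else is named, and a barrier is counted from the minimum at the reactant end of the path.

B: Begin with the shifts. What does leaving out the dispersion term do?

A: The calculation finds that in electronic energy in the gas phase, the change from B3LYP-D3(BJ)/def2-SVP to B3LYP/def2-SVP//B3LYP-D3(BJ)/def2-SVP moves the barrier, counted from the minimum at the reactant end of the path, by 0.9 kcal/mol, which counts as about the same.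

B: And the other level?

A: There, in electronic energy in the gas phase, the change from B3LYP-D3(BJ)/def2-SVP to M06-2X/def2-TZVP//B3LYP-D3(BJ)/def2-SVP moves the barrier, counted from the minimum at the reactant end of the path, by 0.2 kcal/mol, which counts as about the same.

B: Now the barriers themselves, in the same order of levels.

A: For this ring closure, keeping the structures of the saddle point and of the minima on both sides as B3LYP-D3(BJ)/def2-SVP gave them, the barrier in electronic energy above the minimum at the reactant end of the path in the gas phase is 67.4 kcal/mol at B3LYP-D3(BJ)/def2-SVP, 66.5 kcal/mol at B3LYP/def2-SVP and 67.2 kcal/mol at M06-2X/def2-TZVP.

B: And the product end of the path?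

A: At the geometry's own level the closure has a reaction energy in electronic energy between the minima at the two ends of the path at B3LYP-D3(BJ)/def2-SVP in the gas phase that comes to 60.1 kcal/mol.

B: The second level?

A: Its single points yield a reaction energy in electronic energy between the minima at the two ends of the path at B3LYP/def2-SVP//B3LYP-D3(BJ)/def2-SVP in the gas phase that comes to 59.0 kcal/mol.

B: And the third?

A: The bicycle then comes with a reaction energy in electronic energy between the minima at the two ends of the path at M06-2X/def2-TZVP//B3LYP-D3(BJ)/def2-SVP in the gas phase that comes to 55.2 kcal/mol.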